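Bonds to make in `CCC[C:8]#[N+:9][S-:6].C[C:3]#[C:5]C=O>>CCC[c:8]1[n:9][s:6][c:3](C)[c:5]1C=O`: C8-C5 and S6-C3. None has to break. C8-N9 and C5-C3 are both drawn triple on the left and stand in the ring on the right. N9 carries the formal plus charge and S6 the formal minus charge; C8 bears the propyl chain, C3 the methyl group and C5 the aldehyde group. The product ring has five atoms: C8, N9, S6, C3 and C5. As drawn, from left to right, this step is a 1,3-dipolar cycloaddition of a nitrile sulfide to an alkyne.

The saddle point and the minima on both sides were optimised at B3LYP-D3(BJ)/def2-SVP, and every other level here is a single point on those geometries. What does each of those levels do to the barrier? How high is the barrier at each one, and what is the reaction energy? The level is B3LYP-D3(BJ)/def2-SVP in the gas phase and the energies are given in electronic energy, unless something else is named; a barrier is counted from the separated molecules.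

Start with the swap of the basis set alone. Going from B3LYP-D3(BJ)/def2-SVP to B3LYP-D3(BJ)/def2-TZVP//B3LYP-D3(BJ)/def2-SVP, in electronic energy in the gas phase, raises the barrier, counted from the separated molecules, by 2.5 kcal/mol. Then comes a level with another functional on that same basis set. Going from B3LYP-D3(BJ)/def2-SVP to ωB97M-V/def2-TZVP//B3LYP-D3(BJ)/def2-SVP, in electronic energy in the gas phase, raises the barrier, counted from the separated molecules, by 4.4 kcal/mol. Next is a level that changes both functional and basis set. Going from B3LYP-D3(BJ)/def2-SVP to M06-2X/6-31G(d)//B3LYP-D3(BJ)/def2-SVP, in electronic energy in the gas phase, raises the barrier, counted from the separated molecules, by 4.6 kcal/mol. The last one keeps the original basis set and changes the functional. Going from B3LYP-D3(BJ)/def2-SVP to PBE0-D3(BJ)/def2-SVP//B3LYP-D3(BJ)/def2-SVP, in electronic energy in the gas phase, moves the barrier, counted from the separated molecules, by 0.7 kcal/mol, which counts as about the same.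

Now the barriers, level by level in that order. The geometry's own level opens with a 2.2 kcal/mol barrier in electronic energy above the separated molecules at B3LYP-D3(BJ)/def2-SVP in the gas phase. The swap of the basis set gives a 4.7 kcal/mol barrier in electronic energy above the separated molecules at B3LYP-D3(BJ)/def2-TZVP//B3LYP-D3(BJ)/def2-SVP in the gas phase. The other functional on that basis set stands at a 6.6 kcal/mol barrier in electronic energy above the separated molecules at ωB97M-V/def2-TZVP//B3LYP-D3(BJ)/def2-SVP in the gas phase. A 6.9 kcal/mol barrier in electronic energy above the separated molecules at M06-2X/6-31G(d)//B3LYP-D3(BJ)/def2-SVP in the gas phase comes next. The remaining level has a 1.5 kcal/mol barrier in electronic energy above the separated molecules at PBE0-D3(BJ)/def2-SVP//B3LYP-D3(BJ)/def2-SVP in the gas phase and a 13.2 kcal/mol barrier in electronic energy above the complex of the two partners at PBE0-D3(BJ)/def2-SVP//B3LYP-D3(BJ)/def2-SVP in the gas phase. Keep basis-set superposition in mind: with a double-zeta basis, partners that sit close use each other's basis functions, so the complex and the saddle point both come out a few kcal/mol too low relative to the separated molecules.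

That leaves the far end of the step, the product ring against the two starting molecules. The geometry's own level has a reaction energy in electronic energy between the separate, relaxed molecules of the two sides at B3LYP-D3(BJ)/def2-SVP in the gas phase that comes to -83.1 kcal/mol. Then come a reaction energy in electronic energy between the separate, relaxed molecules of the two sides at B3LYP-D3(BJ)/def2-TZVP//B3LYP-D3(BJ)/def2-SVP in the gas phase that comes to -79.6 kcal/mol and a reaction energy in electronic energy between the separate, relaxed molecules of the two sides at ωB97M-V/def2-TZVP//B3LYP-D3(BJ)/def2-SVP in the gas phase that comes to -88.0 kcal/mol. The list closes with a reaction energy in electronic energy between the separate, relaxed molecules of the two sides at M06-2X/6-31G(d)//B3LYP-D3(BJ)/def2-SVP in the gas phase that comes to -84.4 kcal/mol and a reaction energy in electronic energy between the separate, relaxed molecules of the two sides at PBE0-D3(BJ)/def2-SVP//B3LYP-D3(BJ)/def2-SVP in the gas phase that comes to -92.9 kcal/mol.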